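The question is what the step `[H]/N=[C:3](\C)[C:8](=[O:4])[C:7](=C)C>>[O+:4]#[C-:8].[H]/N=[C:3](\C)[C:7](=C)C` costs and what its transition state looks like. The forecaster could see the structures, the bonds that change, the level and the medium. It could see no number of the calculation.

The drawing itself says a good deal. In the open chain, C8 carries O4 and is bonded to two carbons: C3, the imine carbon, which also bears a methyl group, and C7, the alkene carbon, which bears a methylene end and a methyl group. On the other side of the arrow, C8 and O4 leave as carbon monoxide, and what remains is `[H]/N=[C:3](\C)[C:7](=C)C`, with the imine carbon joined directly to the alkene carbon. So C8-C3 breaks, C8-C7 breaks and C3-C7 forms in the same step. The double bond drawn between C8 and O4 ends as the triple bond of carbon monoxide.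

The forecaster pictured a three-centre process in which C8 would slip out from between C3 and C7. The forecaster argued that two strong carbon-carbon single bonds to the carbonyl carbon would have to break at once. It reasoned that such a loss of carbon monoxide from an open chain would rank among the more costly steps of a single molecule. It thought the neighbouring imine and alkene should help somewhat, on the mistaken premise that their π bonds would spread the charge or radical character on C3 and C7; breaking the bonds to C8 would leave that character in σ orbitals at right angles to those π bonds. The leaving carbon should also begin to build triple-bond character toward oxygen as it moved out. The forecaster judged that this help would only soften the cost. The forecaster reasoned that the imine nitrogen should stabilise charge developing at C3, so C8-C3 should be the more stretched bond. It expected C8-C7 to lag a little and to stay the shorter of the two. The forecaster concluded that the transition state would be late, since both bonds to the departing carbon would be so extended and the carbon monoxide unit would already be largely shaped.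

Now the energies. Unless something else is named, an energy here is an electronic energy at ωB97M-V/def2-TZVP on geometries from B3LYP-D3(BJ)/def2-SVP in the gas phase, and a barrier is counted from the minimum at the reactant end of the path. With the saddle point and the minima on both sides kept as optimised at B3LYP-D3(BJ)/def2-SVP, the barrier in electronic energy above the minimum at the reactant end of the path in the gas phase comes to 84.1 kcal/mol at B3LYP-D3(BJ)/def2-SVP, 85.6 kcal/mol at M06-2X/def2-TZVP and 86.8 kcal/mol at ωB97M-V/def2-TZVP. The blind forecast of 65.0 kcal/mol for the barrier in electronic energy above the minimum at the reactant end of the path at ωB97M-V/def2-TZVP//B3LYP-D3(BJ)/def2-SVP in the gas phase was 21.8 kcal/mol too low. For the step as a whole the calculation gives a reaction energy of -1.6 kcal/mol in electronic energy between the minima at the two ends of the path at ωB97M-V/def2-TZVP//B3LYP-D3(BJ)/def2-SVP in the gas phase.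

The structure at the top of the climb carries a single imaginary frequency of 570i cm-1. Of the stretching of the three forming and breaking bonds in the imaginary mode, C3-C7 makes up 71%, and of the stretching of the three forming and breaking bonds in the imaginary mode, C8-C3 makes up 25%. Of the stretching of the three forming and breaking bonds in the imaginary mode, C8-C7 makes up 4%.

The bond between C8 and the imine carbon is the one to look at now. The optimised structures have C8-C3 at 1.53 Å at the reactant end of the path, then C8-C3 at 2.27 Å at the transition state. The forecast of 2.05 Å for C8-C3 was 0.22 Å too short.

On the alkene side the same structures carry C8-C7 at 1.51 Å at the reactant end of the path, then C8-C7 at 1.41 Å at the transition state. The forecast of 1.85 Å for C8-C7 was 0.44 Å too long.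

The new bond closes in the same step. For C3-C7 the calculation has C3-C7 at 2.09 Å, then C3-C7 at 1.49 Å at the product end of the path.

How far each bond has come needs a measure. By bond order is meant the Wiberg bond order in the IAO basis, by charge the IAO charge, at B3LYP-D3(BJ)/def2-SVP. The three carbon-carbon bonds carry a bond order of 0.31 for C3-C7 at the transition state, a bond order of 0.23 for C8-C3 and a bond order of 1.17 for C8-C7. The bond to oxygen has a bond order of 2.12 for C8-O4. C3-C7 stands at 30% of its change in bond order, and C8-C3 stands at 76% of its change in bond order. C8-C7 stands at -16% of its change in bond order. At the transition state, C3-C7 is less advanced than C8-C3, and at the transition state, C3-C7 is further along than C8-C7. Along the path the bonds change in one stage. The three forming and breaking bonds have made 30% of their change in bond order on average at the transition state. The blind forecast that the transition state would be late does not hold: the transition state is early.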